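How high is the barrier for this step? I have one drawing, and I start there.

`[Rh+2:4]<-1<-2<-3<-4(<-[n:3]5c([nH]c(-c6cccc7ccccc76)cc5-c5ccnc[cH:5]5)=O)([O:1]C(=[O:6])C)<-[c]5([c]1([c]4(C)[c-]2([c]35C)C)C)C>>[Rh+2:4]<-1<-2<-3<-4<-5(<-[c]6([c]1(C)[c-]2(C)[c]4([c]63C)C)C)([c:5]1c(ccnc1)-c1cc([nH]c([n:3]15)=O)-c1c2c(ccc1)cccc2)<-[O:1]=C(C)[OH:6]`

Arrows in the drawing mark atoms through which ligands lend electrons to the metal, and arrows from neighbouring carbons stand for one side-on hold. The ligands on Rh4 at the start include pentamethylcyclopentadienyl and acetate. Every ring carbon of the first ligand carries a methyl group. O1 is the acetate oxygen on the metal, and O6 is the carbonyl oxygen on the same carbon. There is a third partner. N3 sits on Rh4, and it belongs to a six-membered ring with a second nitrogen. A carbonyl carbon stands between the two nitrogens. The second nitrogen carries a hydrogen, and the carbon beside it carries a naphthyl group. The ring carbon beside N3 carries a pyridine ring. In that pyridine, C5 stands next to the linking carbon and carries H5. Where do my geometries and energies come from? The source of energies and geometries is OrbMol v2, a neural network potential.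

Which atoms move? As drawn, Rh4-C5 and H5-O6 form, and C5-H5 breaks. A five-membered ring appears at the end: Rh4, N3, the ring carbon beside it, the linking pyridine carbon, and C5. The acetate ends as acetic acid, held on Rh4 through O1. What kind of step do I have? What happens here is a carbon-hydrogen cleavage at rhodium in which a bound carboxylate takes the hydrogen.

Where does my count begin? The start is the form with one carboxylate arm free, and the cost of reaching it from the chelate is not counted. This is a single step of the cycle, from a complex treated as formed. What charge do I carry? The system holds a single positive charge in all, with no counterion.

What do the three points look like? I follow H5 first. C5-H5 is 1.09 Å at the start and 1.33 Å in the transition state. H5-O6 runs from 1.32 Å at the saddle to 0.98 Å at the end. At the saddle point the angle C5-H5-O6 comes to 164°. Then I turn to the metal. Rh4-C5 reads 2.23 Å at the transition state, against 2.68 Å at the start and 2.04 Å at the end. At the saddle point Rh4-O1 measures 2.10 Å; it is 2.04 Å at the start and 2.18 Å at the end. Now the angles at Rh4. The angle N3-Rh4-C5 is 76° in the transition state and 78° at the end. The angle O1-Rh4-C5 is 101° at the saddle point.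

What lies under the energies? OrbMol v2 aims to copy ωB97M-V/def2-TZVPD; a small network taught at this level on similar steps corrected the electronic energies. What do those energies leave aside? Zero-point energy is not part of the electronic energies, and a hydrogen moves in this step. Barriers count from the starting minimum, in gas-phase electronic energy. I find a climb of 8.0 kcal/mol to the saddle point. The barrier comes from a single starting conformer. The second minimum sits 8.1 kcal/mol below the first. That leaves a return barrier of 16.1 kcal/mol.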